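On seeing `O=[C:5]1CC=C[CH2:1][NH:8]1` and `[H]/[N:8]=[CH:1]/C=C\C[CH:5]=O` side by side, the forecaster thought of a hydrogen that would have to cross the nitrogen. The drawn structures say what has to happen. The reactant is a ring of six atoms in which N8 is bonded both to the carbonyl carbon C5 and to C1, and C1 carries H1. In the product the ring is open: C5-N8 breaks, C1-H1 breaks, C5-H1 forms, and C1-N8 rises to a double bond. The chain that results carries an imine at one end and an aldehyde at the other. The reacting atoms C1, N8, C5 and H1 form a ring of four atoms at the transition state.

The forecaster reasoned that a hydrogen shared between two carbons across so small a ring would find poor orbital alignment. It reasoned further that the amide linkage would have to be given up with no help from a solvent or a partner, and that this loss would come before the new bonds could pay for it. From these two costs the forecaster expected a barrier of the kind met in four-centre hydrogen shifts that are close to forbidden. The forecaster thought that the exchange of an amide for a separate imine and aldehyde should cost energy, and it reasoned that this cost should push the saddle point toward the product side. A late transition state was therefore expected. The forecaster pictured C5-N8 as largely severed there, stretched beyond an ordinary single bond, and it pictured C5-H1 as only somewhat above its final length.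

The geometry comes first, and it starts with the migrating hydrogen. In the optimised saddle point one finds C5-H1 at 1.35 Å at the transition state, against C5-H1 at 1.12 Å at the product end of the path. For this new bond, the blind forecast of 1.30 Å for C5-H1 at the transition state came out 0.05 Å too short, which counts as a hit. The bond that H1 leaves stands as C1-H1 at 1.67 Å, coming from C1-H1 at 1.11 Å at the reactant end of the path. The amide bond is the next to ask about: the reactant has C5-N8 at 1.37 Å, and the saddle point has C5-N8 at 1.59 Å at the transition state. The forecast of 1.95 Å for C5-N8 came out 0.36 Å too long.

The motion across the saddle point belongs to a single imaginary frequency of 1313i cm-1. Within that mode, C5-H1 makes up 53% of the stretching of the three forming and breaking bonds in the imaginary mode, C1-H1 makes up 46% of the stretching of the three forming and breaking bonds in the imaginary mode, and C5-N8 makes up 1% of the stretching of the three forming and breaking bonds in the imaginary mode.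

How high does the saddle point lie? On conventions, what follows is electronic energy at ωB97M-V/def2-TZVP on geometries from B3LYP-D3(BJ)/def2-SVP in the gas phase wherever nothing else is named, with each barrier counted from the minimum at the reactant end of the path. Across the three functionals, the barrier in electronic energy above the minimum at the reactant end of the path in the gas phase, always with the saddle point and the minima on both sides as optimised at B3LYP-D3(BJ)/def2-SVP, comes to 88.3 kcal/mol at B3LYP-D3(BJ)/def2-SVP, 90.7 kcal/mol at M06-2X/def2-TZVP and 89.4 kcal/mol at ωB97M-V/def2-TZVP. As to its height, the blind forecast of 74.0 kcal/mol for the barrier in electronic energy above the minimum at the reactant end of the path at ωB97M-V/def2-TZVP//B3LYP-D3(BJ)/def2-SVP in the gas phase came out 15.4 kcal/mol too low. The ring opening itself has a reaction energy in electronic energy between the minima at the two ends of the path at ωB97M-V/def2-TZVP//B3LYP-D3(BJ)/def2-SVP in the gas phase that comes to 34.8 kcal/mol.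

What remains is the place of the saddle point between the two ends, which is a matter of bond orders; the charges are IAO charges and the bond orders are of Wiberg's kind, in the IAO basis, at B3LYP-D3(BJ)/def2-SVP. The calculation finds that C1-H1 has made 70% of its change in bond order at the transition state and that C5-H1 has made 58% of its change in bond order. For the amide bond, C5-N8 has made 40% of its change in bond order, and on average the three forming and breaking bonds stand at 56% of their change in bond order. The blind forecast that the transition state would be late does not hold: the saddle point is central.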